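In `C[c:9]1[n:5][cH:1][n:2](O)[c:7]1N>>C[C@@:9]1(/[C:7](N)=[N:2]/O)[N:5]=[CH:1]1`, the bond C9-C1 has to be made and the bond N2-C1 has to be broken. A class means here the same pattern of bonds that form, break or change their order, between the same elements; its members are steps of two public data sets, computed anew.

What is the starting molecule? It is `C[c:9]1[n:5][cH:1][n:2](O)[c:7]1N`, an imidazole: a five-membered ring that runs through C9, N5, C1, N2 and C7 in that order. The two ring nitrogens, N5 and N2, are each bonded to C1.

What sits on the ring atoms? C9 carries a methyl group, C7 an amino group, N2 a hydroxy group and C1 its hydrogen. N5 carries nothing beyond its two ring neighbours.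

Where does the new bond lie? C9 and C1 are both bonded to N5 in the reactant and have no bond to each other. They are the two neighbours of one nitrogen, so C9-C1 closes a three-membered ring with N5 as its third member.

What happens to the old ring? N2-C1 breaks, and the five-membered ring opens there. C7-C9 drops to a single bond, and N2-C7 rises to a double bond.

What does the product look like? It is `C[C@:9]1(/[C:7](N)=[N:2]/O)[CH:1]=[N:5]1`, an azirine, drawn with a double bond C1-N5 and a single bond C9-N5 in its new three-membered ring. C1 still bears its hydrogen. C9 now has four different neighbours: the methyl group, N5, C1 and C7. The open chain on C9 ends in C7, which bears the amino group, and in N2, which bears the hydroxy group.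

Counted from the minimum at the reactant end of the path: electronic energies, gas phase, geometries from B3LYP-D3(BJ)/def2-SVP throughout. The barrier of this step: 86.9 kcal/mol at B3LYP/def2-SVP; 87.1 kcal/mol at B3LYP-D3(BJ)/def2-SVP; the move, +0.2 kcal/mol. That move has a median of +0.2 kcal/mol in its class (52 steps computed alike) and runs from -0.2 kcal/mol to +0.5 kcal/mol in eight of ten: this step lies inside that span. A small median move, +0.2 kcal/mol: what counts on a next step of this class computed alike is the allowance, 0.4 kcal/mol around the barrier at B3LYP/def2-SVP with the median added: it held in eight of ten or more of these steps. For this step the sum is 87.1 kcal/mol and the barrier at B3LYP-D3(BJ)/def2-SVP 87.1 kcal/mol: 0.0 kcal/mol apart, within the allowance; taken as it is, the barrier at B3LYP/def2-SVP misses that at B3LYP-D3(BJ)/def2-SVP by 0.2 kcal/mol; this step is one of the 52 steps counted.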